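I start at the reactant end of the path, with every bond exactly as drawn. The reactant `F[C@@H]1C=CS1` is a four-membered ring with sulfur in it and a fluorine on one carbon. I write the whole step down with its labels: `F[C@@H:2]1[CH:6]=[CH:1][S:8]1>>F/[CH:2]=[CH:6]/[CH:1]=[S:8]`. Now I read the left side atom by atom. C2 carries the fluorine and one hydrogen. C2 is bonded to S8 and to C6. C6 and C1 share the double bond of the ring. C1 is bonded to S8, and that closes the ring.

Now the right side. The atoms form an open chain: C2, C6, C1, S8. The fluorine stays on C2. Each of C2, C6 and C1 carries one hydrogen on both sides. S8 has two neighbours on the left, C1 and C2, and on the right it has C1 alone, so S8-C2 breaks. C6-C2 rises to a double bond. C1-C6 drops to a single bond. S8-C1 rises to a double bond.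

The step drawn here, read from left to right, is a four-electron ring opening of a 2H-thiete.

Before I walk the path, I fix my terms. An energy needs a setting, so I name it now: the setting, unless another is named: electronic energy, B3LYP-D3(BJ)/def2-SVP, the gas phase, with a barrier measured from the minimum at the reactant end of the path. For the bonds I name the measure too: the bond orders are of Wiberg's kind, in the IAO basis.

Where does the transition state lie? The transition state comes at 58% of the stretch of the path in which the bonds change.

I look at S8-C2 there, the bond that breaks. At 58% of the stretch of the path in which the bonds change, the electronic energy at B3LYP-D3(BJ)/def2-SVP in the gas phase is 14.3 kcal/mol above the minimum at the reactant end of the path, with S8-C2 at 2.43 Å (bond order 0.55).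

How high is the barrier? In the calculation the climb comes out as a 14.3 kcal/mol barrier at B3LYP-D3(BJ)/def2-SVP in the gas phase, in electronic energy, above the minimum at the reactant end of the path, and right beside it stands a 20.7 kcal/mol barrier at ωB97M-V/def2-TZVP//B3LYP-D3(BJ)/def2-SVP in the gas phase, in electronic energy, above the minimum at the reactant end of the path.

How far has the bond change come at the transition state? Judged by how far the bond change has come at the transition state, 48% (under 40% early, over 60% late), the transition state is central; the per cent of the stretch says where it lies on the way, which is another measure.

At what point of the stretch is S8-C2 midway through its change? S8-C2 has made half of its change by 59% of the stretch of the path in which the bonds change.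

Along the path the bonds change in one stage.

I go on along the path, and I keep my eye on S8-C2. At 97% of the stretch of the path in which the bonds change, the electronic energy at B3LYP-D3(BJ)/def2-SVP in the gas phase is 5.3 kcal/mol above the minimum at the reactant end of the path, with S8-C2 at 2.73 Å (bond order 0.18).

The point at 97% of that stretch is not the path's end: its energy stands 17.2 kcal/mol above the minimum at the product end of the path. The calculation gives the step a reaction energy of -11.9 kcal/mol at B3LYP-D3(BJ)/def2-SVP in the gas phase, in electronic energy, between the minima at the two ends of the path. This step's reaction energy is better taken from ωB97M-V/def2-TZVP, which on the same geometries gives -4.4 kcal/mol.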